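The ring of atoms in which the bonds change can be traced in the reaction as drawn, `CCCC[N+:3]([B-:9](F)(F)[CH2:5][CH:4]=[CH2:7])=[CH2:8]>>CCCC[N:3]([B:9](F)F)[CH2:8][CH2:7][CH:4]=[CH2:5]`: at the saddle point it holds six atoms, N3, B9, C5, C4, C7 and C8, in a chair. The step drawn here, read from left to right, is a transfer of the allyl group from boron to the imine carbon within the adduct of an allylborane with an imine, over a ring of six, giving an aminoborane. In the reactant, B9 carries two fluorine atoms and the allyl group, whose methylene end C5 is bonded to boron, and B9 is also bonded to N3. N3 carries the butyl group and a double bond to C8, a methylene end. C7, the terminal alkene carbon of the allyl group, has no bond to C8 in the reactant. Reading across to the product, one bond forms, C7-C8, and one breaks, C5-B9. C4-C5 rises to a double bond, C7-C4 drops to a single bond, and N3-C8 drops to a single bond. The formal charges on B9 and N3 in the reactant are gone in the product, where boron carries its two fluorine atoms and the nitrogen.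

The drawing leaves the energies open. How high is the barrier of this step, and how far does that number differ from one level of theory to another? What is the reaction energy at each level? The saddle point and the minima on both sides were optimised at B3LYP-D3(BJ)/def2-SVP; M06-2X/6-31G(d) and ωB97X-D/def2-TZVP are single points on those geometries. In what comes next, the level is B3LYP-D3(BJ)/def2-SVP in the gas phase, the energies are given in electronic energy and a barrier is counted from the reactant at its lowest located minimum, unless something else is named.

The shifts come ahead of the barriers themselves. The next level differs from the geometry's own in functional and basis set alike: going from B3LYP-D3(BJ)/def2-SVP to M06-2X/6-31G(d)//B3LYP-D3(BJ)/def2-SVP, in electronic energy in the gas phase, moves the barrier, counted from the reactant at its lowest located minimum, by 0.6 kcal/mol: the two values count as about the same. The remaining level also differs from the geometry's own in both respects: going from B3LYP-D3(BJ)/def2-SVP to ωB97X-D/def2-TZVP//B3LYP-D3(BJ)/def2-SVP, in electronic energy in the gas phase, raises the barrier, counted from the reactant at its lowest located minimum, by 2.8 kcal/mol. Turning to the height of the saddle point, the barrier in electronic energy above the reactant at its lowest located minimum in the gas phase, always with the saddle point and the minima on both sides as optimised at B3LYP-D3(BJ)/def2-SVP, comes to 5.8 kcal/mol at B3LYP-D3(BJ)/def2-SVP, 6.4 kcal/mol at M06-2X/6-31G(d) and 8.6 kcal/mol at ωB97X-D/def2-TZVP.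

The two ends of the path remain. From reactant to product, the step carries a reaction energy of -22.4 kcal/mol in electronic energy between the reactant and the product, each at its lowest located minimum at B3LYP-D3(BJ)/def2-SVP in the gas phase. The single point at the next level gives a reaction energy of -24.3 kcal/mol in electronic energy between the reactant and the product, each at its lowest located minimum at M06-2X/6-31G(d)//B3LYP-D3(BJ)/def2-SVP in the gas phase. The remaining level gives a reaction energy of -24.8 kcal/mol in electronic energy between the reactant and the product, each at its lowest located minimum at ωB97X-D/def2-TZVP//B3LYP-D3(BJ)/def2-SVP in the gas phase.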